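The forecaster had the structures, the bonds that change, the level and the medium in front of it, and none of the calculated numbers. The drawing was this: `C(C(=O)NO)N1C(C[N:4](C)C2(CCCCCCC2)C1=O)=O.C[CH2:9][Br:7]>>C[N@+:4]1([CH2:9]C)CC(=O)N(CC(=O)NO)C(=O)C12CCCCCCC2.[Br-:7]`. The change drawn is a displacement of halide from an alkyl halide by a tertiary amine.

N4 is a ring nitrogen with a methyl group on it. C9 is the methylene carbon of the bromoethane, and it carries Br7. Between the two sides N4-C9 forms and C9-Br7 breaks, which leaves a positive nitrogen and a bromide ion.

The forecaster reasoned that separating charge between two neutral partners would have to be paid for in the barrier. It judged that N4 would be hard to reach, with the methyl group on it and the fully substituted ring carbon beside it. It argued that the carbonyl groups of the ring should make the lone pair on N4 less nucleophilic. The extra methyl group next to C9 was thought to add a further cost. The forecaster thought the hydroxamic acid group might ease the departure of the bromide, but it expected only partial relief. For C9-Br7 it expected a clear stretch beyond a normal length at the saddle point. The forecaster expected N4-C9 to stay clearly longer than a finished bond, and it reasoned that the hard approach to N4 would keep the two atoms apart. The forecaster concluded with a figure for the barrier and a length for each of the two bonds.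

Both geometries and energies were computed with OrbMol v2 (a neural network potential). For the energies in this account, counting starts at the complex of the two partners, with gas-phase electronic energy, unless noted. The computation returns a barrier that comes to 38.2 kcal/mol. The blind forecast of 33.0 kcal/mol for the barrier lies 5.2 kcal/mol under the calculated value. The path was followed from a single starting conformer.

Now the two bonds. The charges and the Wiberg bond orders are from GFN2-xTB. The saddle point has N4-C9 with a bond order of 0.35 in the transition structure and C9-Br7 with a bond order of 0.50.

Two computed pictures frame the breaking bond: C9-Br7 at 1.96 Å at the path's reactant end and C9-Br7 at 2.62 Å at the saddle. The guess of 2.55 Å for C9-Br7 is 0.07 Å shorter than the calculated value.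

For the forming bond, the optimised structures give N4-C9 of length 1.53 Å at the product end of the path and N4-C9 at 2.02 Å in the transition state. The guess of 2.03 Å for N4-C9 is 0.01 Å longer than the calculated value. The potential was trained to match ωB97M-V in def2-TZVPD.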